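`C[C:3](=[O:6])[CH:8]=[C:9]=[O:2].C1CC1[CH:4]=[O:7]>>C[C:3]1=[CH:8][C:9](=[O:2])[O:7][C@H:4](C2CC2)[O:6]1`

`CC(C)O[C:3](=[O:6])[CH:8]=[C:9]=[O:2].C1CC1[CH:4]=[O:7]>>CC(C)O[C:3]1=[CH:8][C:9](=[O:2])[O:7][C@@H:4](C2CC2)[O:6]1`

The two reactions shown share their class: either one, taken from left to right as drawn, is a [4+2] cycloaddition of an alpha-oxoketene with a carbonyl compound to a 1,3-dioxin-4-one.

The methyl member and the isopropoxy member share one partner on the left-hand side: an aldehyde whose carbonyl carbon C4 carries a cyclopropyl ring and whose oxygen is O7. Its partner in each case is an alpha-oxoketene, in which C3 bears O6 and is linked through C8 to the ketene carbon C9, which bears O2. The right-hand side of each reaction is one molecule with a six-membered ring. That ring runs from C3 through C8, C9, O7, C4 and O6 back to C3. Two bonds are new on the right-hand side, O6-C4 and C9-O7. As drawn, no bond breaks outright. O6-C3, C8-C9 and C4-O7 each drop to a single bond, and C3-C8 rises to a double bond. One group is changed between the members: a methyl group in the methyl member, and in the isopropoxy member an isopropoxy group joined through its own oxygen atom. On both sides that group stands on C3, an atom whose bonds change. On the left-hand side C3 is a carbonyl carbon; on the right-hand side it is a ring carbon between O6 and C8.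

Lower means further towards the negative; at 1.0 kcal/mol or less apart, two reaction energies are too close to call; what is compared throughout is the electronic reaction energy at B3LYP-D3(BJ)/def2-SVP; the structures of reactants and products were optimised once, in the gas phase, and both media use them; both reaction energies are defined alike: the difference between the separate, relaxed molecules of the two sides, with the left-hand side subtracted.

In the gas phase the methyl member shows a reaction energy of -30.4 kcal/mol, the isopropoxy member one of -17.8 kcal/mol: the methyl member is lower in reaction energy by 12.6 kcal/mol.

Taken in a conductor-like polarizable continuum model of acetonitrile, the reaction energy is -29.6 kcal/mol in the methyl member's case and -18.7 kcal/mol in the isopropoxy member's; the two differ by 10.9 kcal/mol, with the methyl member the lower.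

Subtracting the methyl member's reaction energy from the isopropoxy member's gives the energy of a formal exchange: the isopropoxy member's reaction forwards, the methyl member's backwards.

Putting the conductor-like model of acetonitrile in place of the gas phase shifts the methyl member's reaction energy by +0.8 kcal/mol and the isopropoxy member's by -0.9 kcal/mol: the difference goes from +12.6 kcal/mol to +10.9 kcal/mol, a change of 1.7 kcal/mol.

In this class, where 824 pairs of 468 reactions are counted, a reaction energy shifts by 1.7 kcal/mol in the median, a difference by 0.5 kcal/mol (sizes only); eight in ten differences change by 1.1 kcal/mol at most; a lower member is named in the gas phase in 551 pairs; in the conductor-like model of acetonitrile that member stays lower in 502, gives way in 1, and the call is too close in 48; this pair was itself counted.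

If the pair is a new one of this class, the difference in the gas phase serves as the estimate in the conductor-like model of acetonitrile, to within 1.1 kcal/mol eight times out of ten; the ranking is kept in 502 of 551 ranked pairs; for a single reaction energy the median shift is 1.7 kcal/mol, two times the difference's 0.5 kcal/mol or more; whether the continuum model is right in itself, these counts do not say.

For this pair the rule is off by 1.7 kcal/mol, a miss outside the 1.1 kcal/mol that covers eight pairs in ten; in the gas phase as in the conductor-like model of acetonitrile, the lower reaction energy belongs to the methyl member.

How often such an estimate holds was counted on some computed cases of the class; for further cases it may hold less often.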